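What happens to the barrier for loss of carbon dioxide from the lactone `CC(C)(C)[C@H:6]1[CH:4]=[CH:3][CH2:5][O:7][C:8]1=O` when the tert-butyl group on C6 is exchanged for the 4-pyridyl group of `O=C1OCC=C[C@@H]1c1ccncc1`?

Both structures are six-membered lactones. In each ring, C6 is bonded to the carbonyl carbon C8 and to the alkene carbon C4, and C5 joins the ring oxygen O7 to the alkene carbon C3. The varied group sits directly on C6, an atom that loses a bond in this step. Two bonds break, C6-C8 and C5-O7. C6-C4 and C3-C5 rise to double bonds, C4-C3 drops to a single bond, and O7-C8 rises to a double bond.

From these structures one would expect the 4-pyridyl ring to conjugate with the double bond developing at C6. The forecaster reasoned that this ring could also spread out partial negative charge at that carbon. The tert-butyl group would offer neither conjugation nor charge stabilization. Flattening of C6 might relieve the tert-butyl member a little, but the forecaster judged that relief to be worth less than the effects of the 4-pyridyl ring. The forecaster concluded that the 4-pyridyl member would have the lower barrier and named a size for the gap.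

Energies are given in electronic energy at ωB97M-V/def2-TZVP//B3LYP-D3(BJ)/def2-SVP in the gas phase, unless something else is named, and a barrier is counted from the reactant at its lowest located minimum. As to the order of the two members, the blind forecast that the 4-pyridyl member would have the lower barrier holds: the barrier in electronic energy above the reactant at its lowest located minimum at ωB97M-V/def2-TZVP//B3LYP-D3(BJ)/def2-SVP in the gas phase for the tert-butyl member, 46.0 kcal/mol, is higher than that for the 4-pyridyl member, 43.4 kcal/mol. For the size of the gap, the blind forecast of 4.0 kcal/mol for the gap by which the 4-pyridyl member would lie below the other, both barriers taken in electronic energy above the reactant at its lowest located minimum at ωB97M-V/def2-TZVP//B3LYP-D3(BJ)/def2-SVP in the gas phase, came out 1.4 kcal/mol too large, which counts as a hit. In the calculation, the barrier in electronic energy above the reactant at its lowest located minimum at ωB97M-V/def2-TZVP//B3LYP-D3(BJ)/def2-SVP in the gas phase of the 4-pyridyl member lies 2.6 kcal/mol below that of the tert-butyl member.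

The next question is how the two breaking bonds stand at each transition state: C6-C8, on the atom that carries the changed group, and then C5-O7. The bond orders are of Wiberg's kind, in the IAO basis, at B3LYP-D3(BJ)/def2-SVP. The two members are about the same in the mean share of their change in bond order that the two breaking bonds have made, the share of its change in bond order that C6-C8 has made and the share of its change in bond order that C5-O7 has made, all at the transition state. At the transition state of the tert-butyl member, C5-O7 is further along than C6-C8, and C5-O7 is further along than C6-C8 at the transition state of the 4-pyridyl member. The transition state is central in both members. On how evenly the bonds change, the synchronicity at the transition state of the tert-butyl member, 0.74, is smaller than that at the transition state of the 4-pyridyl member, 0.83.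

Each step ends at a conjugated diene, `C=C/C=C/C(C)(C)C` for the tert-butyl member and `C=C/C=C/c1ccncc1` for the 4-pyridyl member, beside carbon dioxide. For these two end points, the reaction energy in electronic energy between the separate, relaxed molecules of the two sides at ωB97M-V/def2-TZVP//B3LYP-D3(BJ)/def2-SVP in the gas phase for the 4-pyridyl member, -3.5 kcal/mol, is lower than that for the tert-butyl member, -0.1 kcal/mol. Finally, the barrier in electronic energy above the reactant at its lowest located minimum at B3LYP-D3(BJ)/def2-SVP in the gas phase for the 4-pyridyl member, 37.8 kcal/mol, is lower than that for the tert-butyl member, 40.6 kcal/mol.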